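How are the bonds made and broken in `CC[C:4](=[C:1]=[O:6])[C:9](C)=[O:7].CO[C:3]#[CH:2]>>CC[c:4]1[c:1](=[O:6])[c:3](OC)[cH:2][o:7][c:9]1C`, and how far does its barrier depend on the kind of calculation?

The bonds to be made are O7-C2 and C1-C3. The step drawn here, read from left to right, is a [4+2] cycloaddition of an alpha-oxoketene with an alkyne to a 4H-pyran-4-one.

Let us take the two molecules in turn. In the alpha-oxoketene `CC[C:4](=[C:1]=[O:6])[C:9](C)=[O:7]`, C4 carries an ethyl group and is joined by a double bond to C1, and C1 is joined by a double bond to O6: that is the ketene unit. C4 also carries C9, the carbonyl carbon of an acetyl group, with its methyl group and its double bond to O7. Read along the chain, O7, C9, C4 and C1 are four atoms in a row, and these are the four atoms of this molecule that enter the new ring.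

The alkyne `CO[C:3]#[CH:2]` brings two atoms. C2 is the terminal carbon and bears one hydrogen, C3 bears a methoxy group through its oxygen, and a triple bond joins the two.

Now join the ends of the chain to the alkyne: O7 takes C2 as a new partner at one end, and C1 takes C3 at the other. Nothing has to be broken outright, and the remaining bonds change in order. O7-C9 drops to a single bond, C9-C4 rises to a double bond, C4-C1 drops to a single bond, and C2-C3 drops from a triple to a double bond.

The product `CC[c:4]1[c:9](C)[o:7][cH:2][c:3](OC)[c:1]1=[O:6]` holds a new six-membered ring of five carbons and O7, closed by O7-C2 and C1-C3. In it C1 bears O6 as the ring carbonyl, C3 the methoxy group, C2 its hydrogen, C4 the ethyl group and C9 the methyl group.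

Geometries from B3LYP-D3(BJ)/def2-SVP; on them electronic energies in the gas phase, barriers from the separated molecules. 20.6 kcal/mol at B3LYP-D3(BJ)/def2-SVP, 27.5 kcal/mol at ωB97M-V/def2-TZVP: this step's barrier moves by +6.9 kcal/mol between the two. Among the 127 steps of its class computed alike the median move is +7.4 kcal/mol; between +6.1 kcal/mol and +8.2 kcal/mol lie eight of ten: this step lies inside that span. What to allow for on a next step of this class computed alike: 1.3 kcal/mol around the barrier at B3LYP-D3(BJ)/def2-SVP with the class's median added, as in eight of ten or more of these steps. This step's own sum, 28.0 kcal/mol, misses its barrier at ωB97M-V/def2-TZVP by 0.5 kcal/mol: within the allowance; without the median added the miss is 6.9 kcal/mol; this step is one of the 127 steps counted.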